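Student: If I only have the two drawn structures, how high a barrier and what sort of transition state can I read out of them, and how does that stand against the calculation?

Tutor: Let us go through it the way a forecaster did who saw the structures alone. On seeing them, the forecaster pictured a dipole adding across a double bond to close a five-membered ring through one transition state. The forecaster reasoned that the cyano group stabilizes the dipole and draws charge away from its methylene end, so that the dipole would be a weak nucleophile. The forecaster thought that the methoxy group pushes electron density into the double bond of the other molecule. To the forecaster the two were therefore poorly paired, so the barrier should sit in the middle range for additions of this kind. For the geometry, the forecaster argued that the two unsubstituted ends would make the better contact, and that the contact between the two substituted carbons should stay the longer one. The forecaster assumed that both molecules would be bent only a little out of shape at that point. Because the forecaster judged the reaction to be strongly exothermic, it expected an early transition state.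

Now fix the names before any number comes in. The reaction is `C/[N+:3]([CH2-:1])=[CH:7]/C#N.CO[CH:9]=[CH2:6]>>CO[C@H:9]1[C@H:7](C#N)[N:3](C)[CH2:1][CH2:6]1`, and partner A is `[CH2-:1]/[N+:3](C)=[CH:7]\C#N`, which bears C1, N3 and C7, and partner B is `[CH2:6]=[CH:9]OC`, which bears C6 and C9. As drawn, C7 bears the cyano group and C9 bears the methoxy group, while C1 and C6 are methylene ends. C7-C9 forms and C1-C6 forms, and with N3 between C1 and C7 the product is a pyrrolidine ring. The transition state has the endo shape.

Begin with the geometry. At the contact of the methylene ends the optimised saddle point shows a C1-C6 distance of 2.22 Å at the transition state. On that distance, the forecast of 2.15 Å for C1-C6 came out 0.07 Å too short, which counts as a hit. The other contact joins the two substituted carbons, and here the structure has a C7-C9 distance of 2.60 Å. The forecast of 2.45 Å for C7-C9 came out 0.15 Å too short, which counts as a hit. For scale, the finished ring has a C7-C9 distance of 1.57 Å at the product end of the path and a C1-C6 distance of 1.55 Å.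

Next, what does it cost to get there? A word on conventions: energies are given in electronic energy at B3LYP-D3(BJ)/def2-TZVP//B3LYP-D3(BJ)/def2-SVP in the gas phase, unless something else is named, and a barrier is counted from the separated molecules. Bringing the molecules into shape takes 9.8 kcal/mol of electronic energy to distort partner A into its transition-state shape at B3LYP-D3(BJ)/def2-SVP in the gas phase. The other molecule needs 8.3 kcal/mol of electronic energy to distort partner B into its transition-state shape at B3LYP-D3(BJ)/def2-SVP in the gas phase. Set against these costs stands an electronic interaction energy of -17.6 kcal/mol between the two distorted partners at the transition state at B3LYP-D3(BJ)/def2-SVP in the gas phase. With the geometry's own basis set the calculation finds a barrier in electronic energy above the separated molecules at B3LYP-D3(BJ)/def2-SVP in the gas phase that comes to 0.4 kcal/mol. The refined energies yield a barrier in electronic energy above the separated molecules at B3LYP-D3(BJ)/def2-TZVP//B3LYP-D3(BJ)/def2-SVP in the gas phase that comes to 3.9 kcal/mol. For the height of the climb, then, the blind forecast of 11.0 kcal/mol for the barrier in electronic energy above the separated molecules at B3LYP-D3(BJ)/def2-TZVP//B3LYP-D3(BJ)/def2-SVP in the gas phase came out 7.1 kcal/mol too high. The ring closure itself comes with a reaction energy in electronic energy between the separate, relaxed molecules of the two sides at B3LYP-D3(BJ)/def2-TZVP//B3LYP-D3(BJ)/def2-SVP in the gas phase that comes to -47.1 kcal/mol.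

Last, how far have the bonds come at the saddle point? Here the charges are IAO charges and the bond orders are of Wiberg's kind, in the IAO basis, at B3LYP-D3(BJ)/def2-SVP. Among the forming bonds, C1-C6 has covered 35% of the way to its product bond order at the transition state, and C7-C9 has covered 22% of the way to its product bond order. On average the two forming bonds stand at 29% of their change in bond order. Concerning the position of the saddle point on the path, the blind forecast that the transition state would be early holds: the transition state is early. On the same geometries the more reliable ωB97M-V/def2-TZVP gives this step a reaction energy of -60.2 kcal/mol.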